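Which bonds change, and between which atoms, when this diazo compound meets this alkyne? In `COC(=O)[C:2](C#N)=[N+:8]=[N-:9]` the carbon C2 bears a methyl ester group, joined through its carbonyl carbon, and a cyano group, joined through its nitrile carbon. C2 carries no hydrogen. Next to C2 stands N8, with a formal positive charge, and at the end of the chain stands N9, with a formal negative charge. In `CC(=O)[C:7]#[CH:6]` the triple bond runs between C6 and C7. C7 bears an acetyl group, joined through its carbonyl carbon, and C6 bears one hydrogen. The reaction as drawn is `COC(=O)[C:2](C#N)=[N+:8]=[N-:9].CC(=O)[C:7]#[CH:6]>>COC(=O)[C@:2]1(C#N)[N:8]=[N:9][C:7](C(C)=O)=[CH:6]1`. The step drawn here, read from left to right, is a 1,3-dipolar cycloaddition of a diazo compound to an alkyne.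

Two bonds form. C2-C6 is a new bond from the diazo carbon to the hydrogen-bearing end of the alkyne, and N9-C7 is a new bond from the terminal nitrogen to the acetyl-bearing end. C2-N8 drops to a single bond, and C6-C7 drops to a double bond. At the saddle point the reacting atoms form a ring of five atoms: C2, N8, N9, C7 and C6.

The product `COC(=O)[C@:2]1(C#N)[N:8]=[N:9][C:7](C(C)=O)=[CH:6]1` contains a new five-membered ring that holds two nitrogens and three carbons, and it carries no formal charges. C2 is now a saturated ring carbon that bears the ester group, the cyano group, N8 and C6, and it is drawn as a stereocentre. C7 now bears N9 beside its acetyl group, and C6 now bears C2 beside its hydrogen.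

Geometries from B3LYP-D3(BJ)/def2-SVP; on them electronic energies in the gas phase, barriers from the separated molecules. Between M06-2X/def2-TZVP and ωB97M-V/def2-TZVP this step's barrier moves by -2.1 kcal/mol: from 20.6 kcal/mol to 18.5 kcal/mol. Eight of ten of the 226 steps of its class computed alike show a move between -2.4 kcal/mol and -1.4 kcal/mol, with a median of -1.9 kcal/mol: this step lies inside that span. The barrier at M06-2X/def2-TZVP with the class's median added came within 0.5 kcal/mol of the barrier at ωB97M-V/def2-TZVP in eight of ten or more of these steps: allow for as much on a next step of the class. Held against this step: the sum, 18.7 kcal/mol, lies 0.2 kcal/mol from the barrier at ωB97M-V/def2-TZVP, 18.5 kcal/mol: inside the allowance.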